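The reactant `O[C:1]([CH:3]=[C:4]=[O:6])=[CH2:2]` is a chain of four carbons. C1 carries a hydroxyl group and is joined to the terminal methylene carbon C2 by a double bond. C1 is also joined to C3, a carbon with one hydrogen. C3 in turn is part of a ketene unit, doubly bonded to C4, and C4 is doubly bonded to O6. In the product `O[C@@:1]12[C:4](=[O:6])[C@@H:3]1[CH2:2]2` the same four carbons make up two three-membered rings that share one edge. Two new bonds are needed for this: C1-C4 forms, and C3-C2 forms. As drawn, C1-C2 drops to a single bond and C3-C4 drops to a single bond, while no bond is broken. The reacting atoms form a ring of four atoms at the transition state.

What would one expect from these structures alone? The forecaster reasoned that two double bonds are traded for ring bonds of an energy-rich product, so the barrier should exceed that of an ordinary pericyclic closure. It reasoned that the transition state would already carry the cost of the two small rings, so it should lie late. The forecaster thought that C4 is the electrophilic site of the ketene and, mistakenly, that C1 could push electron density outward through its hydroxyl oxygen; in fact that oxygen makes C2, not C1, the nucleophilic carbon of the enol. On the second closure, the forecaster argued that the methylene end would have to swing round and that C3 would have to pyramidalize, so C3-C2 should change after C1-C4. The forecaster pictured that second closure as a relaxation of the chain, so the path was expected to run in one stage.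

Two conventions are needed to follow the path. For the energies, energies are given in electronic energy at B3LYP-D3(BJ)/def2-SVP in the gas phase, unless something else is named, and a barrier is counted from the minimum at the reactant end of the path. For the bonds, by bond order is meant the Wiberg bond order in the IAO basis.

The place to look at the reactant end is the pair of distances that are to become bonds: at 1% of the stretch of the path in which the bonds change the electronic energy at B3LYP-D3(BJ)/def2-SVP in the gas phase is 18.3 kcal/mol above the minimum at the reactant end of the path, with C1-C4 at 2.11 Å (bond order 0.11), C3-C2 at 2.37 Å (0.03). The next question is where the top of the profile lies and how high it is. According to the calculation, the transition state lies at 52% of the stretch of the path in which the bonds change. The calculation gives a 64.4 kcal/mol barrier in electronic energy above the minimum at the reactant end of the path at B3LYP-D3(BJ)/def2-SVP in the gas phase. Single-point energies on the same geometries give a 64.0 kcal/mol barrier in electronic energy above the minimum at the reactant end of the path at ωB97M-V/def2-TZVP//B3LYP-D3(BJ)/def2-SVP in the gas phase. On the height, the blind forecast of 52.0 kcal/mol for the barrier in electronic energy above the minimum at the reactant end of the path at B3LYP-D3(BJ)/def2-SVP in the gas phase came out 12.4 kcal/mol too low. On the position, the blind forecast that the transition state would be late does not hold: judged by how far the bond changes have come, the transition state is central.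

Beyond the top, the same two contacts are again what to look at: at 74% of the stretch of the path in which the bonds change the electronic energy at B3LYP-D3(BJ)/def2-SVP in the gas phase is 53.0 kcal/mol above the minimum at the reactant end of the path, with C1-C4 at 1.51 Å (bond order 0.88), C3-C2 at 1.92 Å (0.71).

There remains the question of how the two closures are distributed over the path. For one of them, C1-C4 is half changed at 42% of the stretch of the path in which the bonds change. For the other, C3-C2 is half changed at 57% of that stretch. At the saddle point itself, C1-C4 is further along than C3-C2 at the transition state. On the sequence, the blind forecast that C1-C4 would change before C3-C2 along the path has the numbers leaning its way: they put C1-C4 ahead, though not by enough on every measure for a firm call. On the shape of the path, the forecast that the path would run in one stage holds: along the path the bonds change in one stage.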